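`C=C[N:9]=[N+:5]=[N-:2].FC[C:8]#[CH:7]>>C=C[n:9]1[n:5][n:2][cH:7][c:8]1CF`

`C=C[N:9]=[N+:5]=[N-:2].FC(F)(F)C[C:8]#[CH:7]>>C=C[n:9]1[n:5][n:2][cH:7][c:8]1CC(F)(F)F`

The two reactions shown share their class: either one, taken from left to right as drawn, is a 1,3-dipolar cycloaddition of an azide to an alkyne.

A single group separates the two reactions: the fluoro member carries a fluorine atom where the trifluoromethyl member carries a trifluoromethyl group. The left-hand side of each member holds two molecules. One is vinyl azide, with the vinyl group on N9 and the nitrogen chain running through N5 to the terminal N2; N5 bears a formal positive charge and N2 a formal negative one. The other is a terminal alkyne, with hydrogen on C7 and a methylene carbon on C8. The right-hand side of each member is one molecule, built around a five-membered ring of three nitrogen atoms and two carbon atoms. Two bonds are new there: N9-C8 forms and N2-C7 forms. Every atom pair bonded on the left-hand side stays bonded. Gone are the C8-C7 triple bond and the N9-N5 double bond, both drawn as ring bonds on the right-hand side, and the two formal charges. The changed group sits on the methylene carbon attached to C8, on both sides of each reaction. It stands on neither atom of a new bond, but next to C8, one carbon away.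

A difference of 1.0 kcal/mol or less is too close to call; above that, the lower reaction energy is the more negative or less positive one; gas phase and electronic energy are common to the four reaction energies; for both members the reaction energy is taken between the separate, relaxed molecules of the two sides, right-hand side less left-hand side; the four numbers rest on the structures optimised at B3LYP-D3(BJ)/def2-SVP.

The reaction energies at M06-2X/def2-TZVP are -70.4 kcal/mol (the fluoro member) and -68.3 kcal/mol (the trifluoromethyl member); the difference comes to 2.1 kcal/mol, and the lower value belongs to the fluoro member.

At ωB97M-V/def2-TZVP, -73.4 kcal/mol is computed as the reaction energy of the fluoro member, -71.7 kcal/mol as that of the trifluoromethyl member: the fluoro member is lower in reaction energy by 1.7 kcal/mol.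

On paper, the trifluoromethyl member's reaction forwards and the fluoro member's backwards add up to an exchange, whose energy is the trifluoromethyl member's reaction energy less the fluoro member's.

The fluoro member's reaction energy shifts by -3.0 kcal/mol between M06-2X/def2-TZVP and ωB97M-V/def2-TZVP; the trifluoromethyl member's shifts by -3.4 kcal/mol; the difference between the two changes by 0.4 kcal/mol, from +2.1 kcal/mol to +1.7 kcal/mol.

From 327 reactions of this class 420 pairs were formed and counted: the median sizes are 3.4 kcal/mol for the shift of a reaction energy and 0.2 kcal/mol for the change of a difference; in eight pairs out of ten the change stays at 0.4 kcal/mol or less; ranking is possible at M06-2X/def2-TZVP for 291 pairs: at ωB97M-V/def2-TZVP the ranking comes out the same in 268, opposite in none, too close to call in 23; that count includes this pair.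

If a further pair from the class is to be judged, the difference at M06-2X/def2-TZVP is kept as the estimate at ωB97M-V/def2-TZVP, with 0.4 kcal/mol either way covering eight cases out of ten; in 268 of the 291 ranked pairs the lower member stays the same; for a single reaction energy the median shift is 3.4 kcal/mol, two times the difference's 0.2 kcal/mol or more; what is measured is the change of level, not the error of either level.

Carried over unchanged, this pair's difference would be off by 0.4 kcal/mol, within the 0.4 kcal/mol allowed; the fluoro member stays the lower member, at M06-2X/def2-TZVP and at ωB97M-V/def2-TZVP.

How often such an estimate holds was counted on some computed cases of the class; for further cases it may hold less often.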